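What does this step do to its atoms, and how large is its barrier?

Read the groups off the drawing: `CC(C)=[C:3](O)[O:7][CH:4]=[CH2:2]>>CC(C)=[C:3](O)[CH2:2][CH:4]=[O:7]`. C3 carries a hydroxyl group and O7, and it is double-bonded to a carbon bearing two methyl groups. O7 links C3 to C4, which bears one hydrogen and is double-bonded to C2, a methylene end. A carbon-carbon bond forms, a carbon-oxygen bond breaks, a carbon-oxygen single bond becomes a double bond and a carbon-carbon double bond becomes a single bond: this pattern the step shares with the other members of its class, steps that start from one molecule, all from a public data set, all recomputed at one level. Membership goes by the changing bonds and by which of them share an atom, not by what else the molecule bears; the largest member has 10 non-hydrogen atoms.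

Neither molecule holds a ring as drawn, and the reacting atoms are C3, O7, C4 and C2, a chain in that order. C2 stands two bonds from O7 and three from C3, so the new bond joins the two ends of this chain. C3-C2 forms, and C3-O7 breaks. C4-O7 rises to a double bond, and C4-C2 drops to a single bond. At the saddle point the reacting atoms form a ring of four atoms. New in the product is the bond that gives C3 the carbon C2 where it held O7. C2 is now a methylene bridge between C3 and C4, and C4 with O7 is an aldehyde group.

In this class one molecule passes through the saddle point; its barriers here are measured from the minimum at the reactant end of the path, at B3LYP-D3(BJ)/def2-SVP, gas phase, on that level's own geometries and harmonic frequencies. No vibration is ever at rest; what all of them keep at absolute zero is the zero-point energy, and its change enters the barrier. This step's barrier: 68.9 kcal/mol in electronic energy, 66.5 kcal/mol with zero-point energy; the correction is -2.4 kcal/mol. Counted over 79 of the class's steps, the correction has a median of -2.3 kcal/mol; the middle four fifths reach from -3.1 kcal/mol to -1.4 kcal/mol; the step told here lies inside that range. With 2.3 kcal/mol taken off, the electronic barrier met the barrier with zero-point energy within 0.9 kcal/mol in at least four of five counted steps; the same serves for a further step of the class. What the median correction gives here, 66.6 kcal/mol, misses the computed 66.5 kcal/mol by 0.1 kcal/mol: inside the margin.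

How often such an estimate holds was counted on some computed cases of the class; for further cases it may hold less often.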